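Bonds to account for in `Br/[CH:8]=[CH:7]/[CH:3]=[CH2:2].C=CC(=O)[CH:5]=[CH2:1]>>C=CC(=O)[C@@H:5]1[CH2:2][CH:3]=[CH:7][C@H:8](Br)[CH2:1]1`: C2-C5 and C8-C1 form, and nothing breaks outright. The partner carrying C2 is an open four-carbon chain, running C2, C3, C7, C8, with a double bond at each end; C2 is a bare methylene end, and C8, the other end, carries a bromine and one hydrogen. The other partner is a ketone with a vinyl group on each side of its carbonyl carbon. One of those vinyls reacts, the one made of C5 and C1: C1 is a methylene end, and C5 carries the carbonyl, with the second vinyl beyond it. As the new bonds close, C2-C3, C7-C8 and C5-C1 each drop to a single bond, and C3-C7 rises to a double bond. What comes out has a new ring of six carbons, with C5 and C8 separated by C1 alone on it; C5 now bears the vinyl ketone side chain and C8 the bromine, each as a stereocentre. The path in view is endo and s-cis, with the carbonyl oxygen on the same side of its bond to C5 as the double bond C5-C1.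

Of this reaction's class 31 reactions are computed by us and summarised on a card (the numbers of one class's reactions, counted together); each is, as drawn, a Diels-Alder reaction; these reactions all pair a 1-substituted open-chain diene with a monosubstituted alkene; where a reaction has more than one path, the card counts the one that puts the dienophile's carbonyl, cyano or nitro group on its double bond endo (under the diene, towards its two inner carbons) and places the carbon that bears it 1,3 to the diene's substituted carbon on the new ring. Measured from the separated molecules, every barrier here is an electronic energy at ωB97M-V/def2-TZVP//B3LYP-D3(BJ)/def2-SVP in the gas phase. The card's barriers: median 18.5 kcal/mol; eight in ten from 14.6 kcal/mol to 22.4 kcal/mol. With each member left out in turn, the median of the others misses its barrier by 3.6 kcal/mol on the mean and comes within two kcal/mol for 10% of them. For this reaction, left out of the count, the card says 18.6 kcal/mol. Computed, this reaction's barrier comes to 15.3 kcal/mol. The range of eight in ten of the card's barriers has this one inside it. By 3.3 kcal/mol the estimate is too high: a miss about as large as the card's mean error, 3.6 kcal/mol. The two forming bonds go by length on the card: the shorter of each reaction with the shorter ones, the longer with the longer; at the saddle point, the shorter forming bond (C8-C1 here) spans 2.06 Å to 2.15 Å over the card's middle eight tenths, is estimated at 2.11 Å and calculated at 2.11 Å; the longer forming bond (C2-C5 here) spans 2.33 Å to 2.52 Å over the card's middle eight tenths, is estimated at 2.42 Å and calculated at 2.44 Å.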